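Three bonds have to change in `C[CH2:8][C@H:1](C=O)[N+:6](C)(C)[O-:3]>>C/[CH:8]=[CH:1]\C=O.C[N:6](C)[OH:3]`: H8-O3 has to be made, and H8-C8 and C1-N6 have to be broken. The step drawn here, read from left to right, is a Cope elimination. The left side is one molecule, `C[CH2:8][C@H:1](C=O)[N+:6](C)(C)[O-:3]`, an amine oxide: N6 carries a formal positive charge and two methyl groups, and O3, bonded to it, carries a formal negative charge. C1, the stereocentre of this molecule, bears the aldehyde group. C8, next to it, is a methylene carbon with a methyl group, and H8 is one of its two hydrogens. The right side is two molecules. One is `C/[CH:8]=[CH:1]\C=O`, an unsaturated aldehyde, in which C8-C1 rises to a double bond, with the methyl group on C8 and the aldehyde group on C1 drawn cis to each other. The stereocentre at C1 is gone. The other is `C[N:6](C)[OH:3]`, a hydroxylamine with no formal charge on N6 or O3. Each reaction energy is the difference between the separate, relaxed molecules of the two sides: what the product side has, less what the reactant side has; in this class one molecule becomes two; everything here is at B3LYP-D3(BJ)/def2-SVP in the gas phase, the geometries and harmonic frequencies too. For this step the calculation gives a reaction energy of 0.3 kcal/mol in electronic energy and of -3.1 kcal/mol with zero-point energy: its correction is -3.4 kcal/mol. Every vibration keeps some energy even at absolute zero, its zero-point energy; two molecules made from one have fewer vibrations together than the one had. Class aside, over 8,144 computed steps in which one molecule becomes two, none larger than 24 non-hydrogen atoms, the corrections have their median at -3.8 kcal/mol; -5.0 kcal/mol to -2.4 kcal/mol holds four in five; where no class is known, take 3.8 kcal/mol off the electronic reaction energy and keep a margin of 1.4 kcal/mol. Among 66 counted steps of this class the median correction is -4.0 kcal/mol; -4.3 kcal/mol to -3.6 kcal/mol holds four in five; this step's own correction lies over that range. With the class known, take 4.0 kcal/mol off a further step's electronic reaction energy to get the one with zero-point energy, with a margin of 0.4 kcal/mol, that range's farthest reach from its median; neither margin says how accurate a reaction energy is at this level: each measures the spread of the correction. This step by the coarser rule: -3.5 kcal/mol, against -3.1 kcal/mol from the calculation, a gap of 0.4 kcal/mol, inside that rule's margin of 1.4 kcal/mol. By the class's rule the estimate is 0.3 kcal/mol less 4.0 kcal/mol, or -3.7 kcal/mol: a gap of 0.6 kcal/mol to the computed -3.1 kcal/mol, outside that rule's margin of 0.4 kcal/mol; the nearer estimate is the coarser one.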